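Let us stand at the reactant end of the path and look at the molecule as it is drawn, `C[C@]1(CC#N)[NH:2][CH2:6]1`. You see a ring of three atoms: the nitrogen N2, the carbon C6, and a quaternary carbon that carries a methyl group and a cyanomethyl arm. N2 bears one hydrogen of its own, and C6 bears the hydrogen named H6. N2 and C6 are direct neighbours in the ring.

What does the reaction ask of this molecule? Look at the product, `C[C@]1(CC#N)[NH2+:2][CH-:6]1`. H6 has left C6 and now sits on N2. In the drawing the nitrogen has two hydrogens and a formal positive charge, and C6 has a formal negative charge. The small ring itself is still there, and the side groups are untouched. Two bonds are involved: C6-H6 breaks, and N2-H6 forms. The reacting atoms N2, C6 and H6 make a ring of three at the transition state, with the hydrogen passing between two atoms that are bonded to each other.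

Now the open questions. How high is the barrier for such a shift? Where on the path does the transition state lie? And where does each of the two bonds reach its midpoint?

Two conventions are needed for what comes next. For the energies, unless something else is named, an energy here is an electronic energy at B3LYP-D3(BJ)/def2-SVP in the gas phase, and a barrier is counted from the minimum at the reactant end of the path. For the bonding, the bond orders are of Wiberg's kind, in the IAO basis and the charges are IAO charges.

Start near the beginning of the stretch and ask where H6 stands between its two partners. The calculation gives that at 8% of the stretch of the path in which the bonds change the electronic energy at B3LYP-D3(BJ)/def2-SVP in the gas phase is 47.7 kcal/mol above the minimum at the reactant end of the path, with N2-H6 at 1.60 Å (bond order 0.08), C6-H6 at 1.12 Å (0.86).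

How is the path built? According to the calculation, the path runs in one stage. You can ask of each bond where it passes its midpoint. In the calculation, C6-H6 is half changed at 44% of the stretch of the path in which the bonds change, and N2-H6 is half changed at 46% of that stretch.

Where is the top? The calculation finds that the transition state comes at 52% of that stretch, and judged by how far the bond changes have come, the transition state is central.

And how high is it? For the path itself the calculation gives a barrier of 68.3 kcal/mol in electronic energy above the minimum at the reactant end of the path at B3LYP-D3(BJ)/def2-SVP in the gas phase. Single-point energies on the same geometries give a barrier of 67.0 kcal/mol in electronic energy above the minimum at the reactant end of the path at ωB97M-V/def2-TZVP//B3LYP-D3(BJ)/def2-SVP in the gas phase.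

Finally, walk on past the top toward the product end and look once again at H6, at its distance to the nitrogen and to the carbon it came from, and at the energy there. The calculation gives that at 94% of the stretch of the path in which the bonds change the electronic energy at B3LYP-D3(BJ)/def2-SVP in the gas phase is 63.5 kcal/mol above the minimum at the reactant end of the path, with N2-H6 at 1.04 Å (bond order 0.83), C6-H6 at 1.86 Å (0.06).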